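Start with what the drawing of `[CH2:1]=[C:7](OC)[O:6][CH2:4]/[CH:9]=[CH:8]/NC(C)=O` can vouch for, and with nothing else. C1 is a methylene end, double-bonded to C7. C7 carries a methoxy group and is joined through O6 to C4, a methylene carbon. C4 is bonded to C9, and C9 is double-bonded to C8. C8 carries the acetamido group through its nitrogen, and the drawing fixes the C9-C8 double bond as trans.

Which bonds have to change? With labels on the reacting atoms, the change is `CO[C:7](=[CH2:1])[O:6][CH2:4]/[CH:9]=[CH:8]/NC(C)=O>>CO[C:7]([CH2:1][C@@H:8](NC(C)=O)[CH:9]=[CH2:4])=[O:6]`. C1-C8 forms and O6-C4 breaks. C7-O6 rises to a double bond and C4-C9 rises to a double bond, while C1-C7 drops to a single bond and C9-C8 drops to a single bond.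

Where, then, is the fork? Both paths make and break the same bonds, and what separates them is a name: at the transition state the reacting atoms form a ring of six atoms, a chair on one path and a boat on the other. The products are drawn as mirror images, `C=C[C@@H](CC(=O)OC)NC(C)=O` for the chair path and `C=C[C@H](CC(=O)OC)NC(C)=O` for the boat path, but the configuration drawn at C8 is arbitrary: the reactant is achiral, and each path gives both enantiomers.

What might one expect from the two shapes alone? The forecaster pictured the chair as a staggered ring with the acetamido group on C8 in a pseudo-equatorial position. The forecaster reasoned that this position would keep the group away from the methoxy group and from C7. The boat should eclipse C1 and C8. The forecaster reasoned that the boat would also push the acetamido group toward the methoxy group on C7. The forecaster expected that the chair path would have the lower barrier.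

What follows is electronic energy at ωB97M-V/def2-TZVP on geometries from B3LYP-D3(BJ)/def2-SVP in the gas phase wherever nothing else is named, with each barrier counted from the reactant at its lowest located minimum. The blind forecast that the chair path would have the lower barrier does not hold: the barrier in electronic energy above the reactant at its lowest located minimum at ωB97M-V/def2-TZVP//B3LYP-D3(BJ)/def2-SVP in the gas phase on the boat path, 25.2 kcal/mol, and that on the chair path, 24.8 kcal/mol, are about the same.

How wide is the gap, exactly? The barrier in electronic energy above the reactant at its lowest located minimum at ωB97M-V/def2-TZVP//B3LYP-D3(BJ)/def2-SVP in the gas phase of the chair path and that of the boat path lie 0.4 kcal/mol apart, which counts as about the same. The chair path and the boat path lie too close to name a winner.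

Could the two paths still part at the products? The reaction energy in electronic energy between the separate, relaxed molecules of the two sides at ωB97M-V/def2-TZVP//B3LYP-D3(BJ)/def2-SVP in the gas phase on the boat path, -33.8 kcal/mol, and that on the chair path, -33.8 kcal/mol, are about the same.

What has happened to the bonds by the time each path reaches its saddle point? A yardstick has to come first. Bond orders are Wiberg bond orders in the IAO basis, at B3LYP-D3(BJ)/def2-SVP.

Where on the path does the saddle point stand? The transition state is early in both paths.

Does either path carry its bonds further than its rival at that point? The two paths are about the same in the mean share of their change in bond order that the two forming and breaking bonds have made, the share of its change in bond order that C1-C8 has made, the share of its change in bond order that O6-C4 has made and the synchronicity, all at the transition state.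

Do the forming bond and the breaking bond keep pace inside a single path? O6-C4 is further along than C1-C8 at the chair transition state, and at the boat transition state, C1-C8 is less advanced than O6-C4.

The last question is how far all this hangs on the way the energy is obtained. The barrier in electronic energy above the reactant at its lowest located minimum at B3LYP-D3(BJ)/def2-SVP in the gas phase on the boat path, 20.0 kcal/mol, and that on the chair path, 19.3 kcal/mol, are about the same.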